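Let us begin with what the forecaster has on the board and what it lacks. It has the drawn structures, the list of bonds that change, the level and the medium. It has no number from the calculation.

The reactant is `COC[C@@H](O)CO`, and with labels the step reads `C[O:8][CH2:1][C@@H:2](O)CO>>C[O+:8]=[CH-:1].OC[CH2:2]O`. C1 is the methylene carbon next to the methoxy oxygen O8. C2 is the carbinol carbon beside it. C1-C2 breaks, C1-H1 breaks and C2-H1 forms, so H1 passes from one carbon to its neighbour while the two carbons part. The three reacting atoms C1, C2 and H1 make a ring of three at the saddle point. What leaves is `[CH-:1]=[O+:8]C`, a divalent carbon still bonded to O8, and `OCCO`.

Now the reasoning from the structures alone. The forecaster reasoned that the step is easiest to judge backwards, as the insertion of a methoxy-substituted carbene into a carbon-hydrogen bond of the glycol. It expected H1 to bridge the two carbons at the saddle point. The forecaster argued that two bonds are given up for a single new one, and that the divalent carbon would be stabilized only by lone-pair donation from O8. It therefore expected the forward direction to cost a great deal of energy. The forecaster thought that this same donation should give the reverse insertion a real barrier of its own. The forward barrier would then be the reaction energy with that reverse barrier set on top. From the uphill energetics the forecaster inferred that the transition state should look like the products, with C1-C2 expected to be essentially gone and C2-H1 expected to be elongated.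

We turn to the geometry that the calculation gives. On the way there, the path runs in one stage. The reactant starts with a C1-C2 distance of 1.55 Å at the reactant end of the path and a C1-H1 distance of 1.11 Å. At the saddle point we find 1.39 Å for C2-H1 and 1.24 Å for C1-H1 and 2.34 Å for C1-C2 at the transition state. For what follows, the charges are IAO charges and the bond orders are of Wiberg's kind, in the IAO basis, at B3LYP-D3(BJ)/def2-SVP. How far has each bond come? In the calculation, C1-C2 has covered 53% of the way to its product bond order at the transition state, and C2-H1 has covered 37% of the way to its product bond order. For the bond that H1 is leaving, C1-H1 has covered 37% of the way to its product bond order. Over the whole triangle, on average the three forming and breaking bonds stand at 42% of their change in bond order. The bond to oxygen shows an O8-C1 bond order of 1.16, and C1 carries a charge of -0.22 e on C1.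

Now we need energies, and a convention for them: unless something else is named, an energy here is an electronic energy at ωB97M-V/def2-TZVP on geometries from B3LYP-D3(BJ)/def2-SVP in the gas phase, and a barrier is counted from the minimum at the reactant end of the path. The calculation gives a reaction energy of 64.8 kcal/mol in electronic energy between the minima at the two ends of the path at ωB97M-V/def2-TZVP//B3LYP-D3(BJ)/def2-SVP in the gas phase. Across the three functionals, the same saddle point gives a barrier in electronic energy above the minimum at the reactant end of the path in the gas phase of 76.8 kcal/mol at B3LYP-D3(BJ)/def2-SVP, 82.0 kcal/mol at M06-2X/def2-TZVP and 81.7 kcal/mol at ωB97M-V/def2-TZVP.

That leaves the guesses, one at a time. On the height of the climb, the blind forecast of 78.0 kcal/mol for the barrier in electronic energy above the minimum at the reactant end of the path at ωB97M-V/def2-TZVP//B3LYP-D3(BJ)/def2-SVP in the gas phase came out 3.7 kcal/mol too low. On the parting carbons, the blind forecast of 2.25 Å for C1-C2 at the transition state came out 0.09 Å too short, which counts as a hit. On the new bond to hydrogen, the forecast of 1.35 Å for C2-H1 came out 0.04 Å too short, which counts as a hit. On where the saddle point stands along the path, the blind forecast that the transition state would be late does not hold: the transition state is central.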